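The bonds to be made and broken stand in the labelled reaction `C[N:8](O[CH:1]=[O:3])[C:7](N)=O>>C[N:8]1O[CH:1]1[O:3][C:7](N)=O`. What is called its class here: steps of two public data sets, computed anew, whose bonds form, break and change in order between the same elements and in the same pattern as this one's. The reactant is an open-chain urea derivative with three groups on N8: a methyl group, the carbonyl carbon C7, and an oxygen atom that leads on to the formyl carbon C1. That oxygen and C1 make up a formate ester, in which C1 carries one hydrogen and the doubly bonded O3. C7 bears an amino group and a doubly bonded oxygen, and neither of these two takes part in the bond changes. Two bonds have to form, N8-C1 and C7-O3. One bond has to break, N8-C7. C1-O3 drops to a single bond. The oxygen between N8 and C1 keeps both of its bonds, and the methyl group stays on N8. At the saddle point the reacting atoms N8, C1, O3 and C7 form a ring of four atoms. New in the product is a three-membered ring of N8, C1 and the oxygen between them, an oxaziridine. N8 now bears the methyl group and its two ring neighbours, and C1 bears its hydrogen, its two ring neighbours and O3. O3 links C1 to C7, which makes the former urea carbon part of a carbamate. Reactant and product are isomers, one neutral molecule going to one neutral molecule, and neither structure carries a formal charge on any atom. The geometries come from B3LYP-D3(BJ)/def2-SVP; the barriers, electronic energies in the gas phase, count from the minimum at the reactant end of the path. Between B3LYP/def2-SVP and B3LYP-D3(BJ)/def2-SVP this step's barrier moves by -0.6 kcal/mol: from 63.6 kcal/mol to 63.0 kcal/mol. The class's own record, 96 steps computed alike: a median move of -0.3 kcal/mol, eight of ten from -1.0 kcal/mol to +0.2 kcal/mol: this step lies inside that span. The class's median move, -0.3 kcal/mol, is small: what counts on a next step of this class computed alike is the allowance: the barrier at B3LYP/def2-SVP with the median added came within 0.7 kcal/mol of the barrier at B3LYP-D3(BJ)/def2-SVP in eight of ten or more of these steps. For this step the sum is 63.3 kcal/mol and the barrier at B3LYP-D3(BJ)/def2-SVP 63.0 kcal/mol: 0.3 kcal/mol apart, within the allowance; taken as it is, the barrier at B3LYP/def2-SVP misses that at B3LYP-D3(BJ)/def2-SVP by 0.6 kcal/mol; this step is one of the 96 steps counted.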